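The starting molecule is a branched chain: a terminal methylene group on a carbon that also carries an ethyl group and a short arm ending in a nitrogen with a formal positive charge, cumulated to a methyl-bearing carbon with a formal negative charge. The product is an allene joined to an imine nitrogen.

`C=[C:2]([CH:3]=[N+:6]=[C-:5]C)[CH2:8]C>>C=[C:2]=[CH:3]/[N:6]=[C:5](/C)[CH2:8]C`

The ethyl group migrates: C8-C2 breaks and C8-C5 forms.

In e, and in the order reactant end of the path, transition state, product end, the labelled atoms bear these IAO charges, at B3LYP-D3(BJ)/def2-SVP: C5 -0.04, 0.13, 0.20; C8 -0.23, -0.30, -0.26; C2 0.02, 0.02, -0.02; C3 -0.13, -0.13, -0.08; N6 -0.01, -0.15, -0.27.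

N6 is the nitrogen drawn with the positive charge in the starting chain and as the neutral imine nitrogen in the product; in the calculation, among the labelled atoms N6 has become more negative by 0.14 e on the way to the transition state, more than any other. N6 is bonded to C3, the neighbour of C2, and lies elsewhere in the molecule than the C8-C2 bond. C5 is the methyl-bearing carbon drawn with the negative charge in the starting chain and as the imine carbon in the product, and among the labelled atoms C5 has become more positive by 0.17 e on the way to the transition state, more than any other. C5 is bonded to N6 and is likewise no neighbour of the C8-C2 bond in the starting chain. Of the whole shift in charge on the labelled atoms about half lies before the transition state.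

Bond by bond, the Wiberg order (IAO basis, at B3LYP-D3(BJ)/def2-SVP) at the reactant end of the path, the transition state, the product end: C8-C5 0.00, 0.40, 1.00; C8-C2 1.01, 0.49, 0.01; C3-C2 1.12, 1.44, 1.82; C3-N6 1.51, 1.27, 1.11.

Over the bonds that form or break (C8-C5 and C8-C2), and not over those that only change their order, the synchronicity at the transition state comes to 0.88; at 1 all of them would have gone through the same share of their change in bond order.

C8 is the methylene carbon of the ethyl group, and C2 is the branching carbon that becomes the central carbon of the allene. C8-C2 makes up 64% of the stretching of the two forming and breaking bonds in the transition state's imaginary mode (694i cm-1): the largest share.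

For this migration of the ethyl group from C2 to C5 the computed path has a barrier in electronic energy above the minimum at the reactant end of the path at ωB97M-V/def2-TZVP//B3LYP-D3(BJ)/def2-SVP in the gas phase that comes to 69.1 kcal/mol.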